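`CC(C)(C)O[C:3](=[CH2:7])[CH2:6][Se@@:8](C)=[O:1]>>CC(C)(C)O[C:3]([CH2:7][O:1][Se:8]C)=[CH2:6]`

`CC(=O)O[C:3](=[CH2:7])[CH2:6][Se@@:8](C)=[O:1]>>CC(=O)O[C:3]([CH2:7][O:1][Se:8]C)=[CH2:6]`

The pair shown is made of two reactions of a single class: each time, from left to right as drawn, a [2,3]-sigmatropic rearrangement of an allylic sulfoxide or selenoxide (the Mislow-Evans type).

Both reactions share one three-carbon unit, C7, C3 and C6, with C3 at its centre, and one methyl group on Se8. On the left-hand side of the tert-butoxy member and of the acetoxy member stands an allylic selenoxide: C3 is doubly bonded to the methylene carbon C7, Se8 is attached to C6, and O1 is doubly bonded to Se8. On the right-hand side of each stands an isomer of that molecule, in which a chain C7, O1, Se8 runs from the central carbon and C6 is now the terminal methylene carbon. The right-hand side has a new bond, C7-O1, which forms, and C6-Se8 is lost. C3-C6 rises to a double bond, C7-C3 drops to a single bond, and Se8-O1 drops to a single bond. The one group changed from one member to the other is the group on C3: tert-butoxy in the tert-butoxy member, acetoxy in the acetoxy member. On both sides its oxygen is bonded directly to C3, an atom whose bonds change. There it stands next to C6 and C7, with Se8 and O1 further off.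

Lower means further towards the negative; at 1.0 kcal/mol or less apart, two reaction energies are too close to call; neither the kind of energy nor the level changes: each number is an electronic reaction energy at B3LYP-D3(BJ)/def2-SVP; the structures of reactants and products were optimised once, in the gas phase, and both media use them; one definition serves both members: right-hand side less left-hand side, taken between the reactant and the product, each at its lowest located minimum. Taken in the gas phase, the reaction energy is -16.8 kcal/mol in the tert-butoxy member's case and -17.1 kcal/mol in the acetoxy member's: a difference of 0.3 kcal/mol, too close to call. The reaction energies in a conductor-like polarizable continuum model of acetonitrile are -12.1 kcal/mol (the tert-butoxy member) and -13.3 kcal/mol (the acetoxy member): the acetoxy member is lower in reaction energy by 1.2 kcal/mol. Subtracting the tert-butoxy member's reaction energy from the acetoxy member's gives the energy of a formal exchange: the acetoxy member's reaction forwards, the tert-butoxy member's backwards. The shifts from the gas phase to the conductor-like model of acetonitrile are +4.7 kcal/mol (the tert-butoxy member) and +3.8 kcal/mol (the acetoxy member); the difference was -0.3 kcal/mol and becomes -1.2 kcal/mol: a change of 0.9 kcal/mol. In this class, where 66 pairs of 59 reactions are counted, a pair's difference changes by a median of 0.5 kcal/mol, against 4.7 kcal/mol for a reaction energy alone, both as sizes; in eight pairs out of ten the change is 1.0 kcal/mol or less; a lower member can be named in the gas phase in 39 pairs: in the conductor-like model of acetonitrile the same member is lower in 26, the other in none, and the call is too close in 13; this pair is one of the pairs counted for the class. On a further pair from this class, take the difference in the conductor-like model of acetonitrile to be its value in the gas phase: within 1.0 kcal/mol of that value eight times out of ten; of the 39 ranked pairs the ranking survives in 26; one reaction energy alone shifts by 4.7 kcal/mol in the median, at least double the 0.5 kcal/mol of a difference; agreement between the two settings is counted; the accuracy of the continuum model is a separate matter. Held against that rule, this pair's difference changes by 0.9 kcal/mol, within the rule's 1.0 kcal/mol; and a ranking is possible in the conductor-like model of acetonitrile (the acetoxy member lower) but not in the gas phase.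

How often such an estimate holds was counted on some computed cases of the class; for further cases it may hold less often.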